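`C/[N:1]=[N+:6](\C)[N-:7]C(=O)C(F)(F)F.FC(F)(F)[C:2]#[CH:8]>>C[N:1]1[N:6](C)[N:7](C(=O)C(F)(F)F)[CH:8]=[C:2]1C(F)(F)F`

`COC(=O)[N-:7]/[N+:6](C)=[N:1]/C.FC(F)(F)[C:2]#[CH:8]>>COC(=O)[N:7]1[N:6](C)[N:1](C)[C:2](C(F)(F)F)=[CH:8]1`

As drawn, from left to right, either reaction is a 1,3-dipolar cycloaddition of an azimine to an alkyne.

Same in both reactions: the alkyne and the three-nitrogen chain that meets it. The alkyne is a terminal one, with a trifluoromethyl group on C2 and hydrogen on C8. The azimine chain runs N1, N6, N7, with one methyl group on N1 and another on N6. N6 has the formal plus charge and N7 the formal minus charge. N1 and N6 share a double bond, N6 and N7 a single bond.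

Two bonds form in either reaction: N1-C2 and N7-C8. Nothing breaks as drawn. N1-N6 drops to a single bond, and C2-C8 is a triple bond in the alkyne and a double bond in the product.

The one change is the group on N7: a trifluoroacetyl group in the trifluoroacetyl member, a methoxycarbonyl group in the methoxycarbonyl member. Either way, its carbonyl carbon is bonded directly to N7, a reacting atom that gains the new bond N7-C8. The trifluoroacetyl member has a second trifluoromethyl group on that carbonyl carbon, and the methoxycarbonyl member has a methoxy group there.

Each product is a neutral five-membered ring of N1, N6, N7, C8 and C2. Methyl groups stand on N1 and N6, the trifluoromethyl group on C2, hydrogen on C8, and the varied group on N7.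

All barriers here are electronic energies in the gas phase; gaps of 1.0 kcal/mol or less are left uncalled; the two barriers have one kind of zero: the separated molecules; both levels are asked on one set of geometries, optimised at B3LYP-D3(BJ)/def2-SVP.

At M06-2X/def2-TZVP the calculation gives 9.5 kcal/mol for the trifluoroacetyl member and 6.7 kcal/mol for the methoxycarbonyl member; between the two lies a gap of 2.8 kcal/mol, the methoxycarbonyl member being the lower.

At ωB97M-V/def2-TZVP, the trifluoroacetyl member has a barrier of 7.9 kcal/mol and the methoxycarbonyl member one of 6.0 kcal/mol: the two lie 1.9 kcal/mol apart, and the methoxycarbonyl member has the lower barrier.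

The change from M06-2X/def2-TZVP to ωB97M-V/def2-TZVP moves the trifluoroacetyl member's barrier by -1.6 kcal/mol and the methoxycarbonyl member's by -0.7 kcal/mol; taken as the methoxycarbonyl member's barrier less the trifluoroacetyl member's, the gap is -2.8 kcal/mol at M06-2X/def2-TZVP and -1.9 kcal/mol at ωB97M-V/def2-TZVP, a move of 0.9 kcal/mol.

Among 570 counted pairs that 377 reactions of the class form, a gap moves by 0.4 kcal/mol in the median where a barrier moves by 1.0 kcal/mol (sizes alone), and by 0.8 kcal/mol or less in eight pairs of ten; 402 of the pairs have a gap that is called at M06-2X/def2-TZVP: at ωB97M-V/def2-TZVP the order is kept in 358 of these, turned round in none and too close to call in 44; this pair is one of those counted.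

Should a further pair of this class come up, take the gap at M06-2X/def2-TZVP as the estimate of the gap at ωB97M-V/def2-TZVP, usually to within 0.8 kcal/mol; a single barrier is another matter: its median move, 1.0 kcal/mol, is at least twice the gap's, 0.4 kcal/mol; these numbers are on the change of level alone, not on how true either level is.

For this pair the gap's move is 0.9 kcal/mol: beyond the 0.8 kcal/mol of eight in ten; the methoxycarbonyl member has the lower barrier at M06-2X/def2-TZVP and at ωB97M-V/def2-TZVP alike: the order holds.

How often such an estimate holds was counted on some computed cases of the class; for further cases it may hold less often.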